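In the step `c1ccc([C@H:1]2[CH:8]=[CH:2][CH2:3]2)nc1>>c1ccc(/[CH:1]=[CH:8]/[CH:2]=[CH2:3])nc1`, C1 carries one hydrogen and a pyridyl group, joined through the ring carbon next to the ring nitrogen. That nitrogen stands two bonds from C1 and is bonded to none of the labelled carbons. The other labelled atoms bear only hydrogen: C8 and C2 carry one each, and C3, a methylene carbon, carries two. The pyridyl group is therefore the single substituent on the reacting carbons, and C1 is the one stereocentre of the reactant as drawn.

The reactant is a cyclobutene, a four-membered ring running C1, C8, C2, C3 and back to C1. Its one ring double bond lies between C8 and C2, while C1 and C3 are saturated carbons. The product holds the same carbons as an open chain, with the pyridyl group on C1 at one end and the methylene carbon C3 at the other. It is a diene, and the stereocentre at C1 is gone.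

Setting the two drawings side by side gives the bookkeeping of this ring opening. C1-C3 breaks, and no bond forms between atoms that were apart in the reactant. C1-C8 rises to a double bond, C2-C3 rises to a double bond, and C8-C2 drops to a single bond. No hydrogen changes its carbon, and the pyridyl group keeps all its bonds as drawn. The chain is drawn with the pyridyl group and C2 trans across C1-C8.

The drawings fix connectivity alone; how high the barrier to this ring opening stands is a question for the calculation.

Energies are electronic, at B3LYP-D3(BJ)/def2-SVP; the barrier is counted from the minimum at the reactant end of the path; each number in a solvent rests on single points at the gas-phase geometries and is set against the gas phase; 0.5 kcal/mol or less counts as about the same. The calculation finds for this ring opening a barrier of 28.2 kcal/mol in the gas phase. Acetonitrile lowers the barrier by 0.3 kcal/mol in the conductor-like model and raises it by 0.2 kcal/mol in SMD: both count as about the same as in the gas phase. Toluene lowers the barrier by 0.1 kcal/mol in the conductor-like model and raises it by 0.5 kcal/mol in SMD: both count as about the same as in the gas phase. Between the two solvents in the conductor-like model the barrier differs by 0.2 kcal/mol, which counts as about the same. The charges are IAO charges. The labelled atoms are the ring carbons of the reactant as drawn, C1, C8, C2 and C3: C1-C3 breaks, C1-C8 and C2-C3 each rise to a double bond, and C8-C2 drops to a single bond. At the transition state the labelled atoms bear about as much charge, signs aside, as at the reactant end of the path. Take 100 steps computed alike whose labelled atoms bear about as much charge, signs aside, at the transition state: acetonitrile in the conductor-like model lowers the barrier in 54 of them, leaves it about the same in 33 and raises it in 13; this step is among the 33 with about the same barrier; in SMD acetonitrile leaves this step's barrier about the same.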